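`Fc1ccc(C[S@H+:5][SiH2-:4])cc1>>Fc1ccc(C[S:5][SiH3:4])cc1`

`C1CC(C[S@H+:5][SiH2-:4])C1>>C1CC(C[S:5][SiH3:4])C1`

Taken from left to right as drawn, each of the two reactions is a shift of a hydrogen from sulfur to silicon in the Lewis adduct of a silylene with a single thiol molecule, the second half of the insertion into the S-H bond, computed in the gas phase.

The single change between the two structures is the group on the methylene carbon: a six-membered aromatic ring with fluorine at the position opposite its point of attachment in the 4-fluorophenyl member, and a saturated four-membered ring in the cyclobutyl member. On the left-hand side of each reaction stands one molecule with two formal charges. S5 carries the positive charge and bears H5, the methylene carbon and Si4; Si4 carries the negative charge and bears two hydrogens in addition to S5. On the right-hand side stands one neutral molecule, in which S5 bears the methylene carbon and Si4, and Si4 bears three hydrogens, the former H5 among them. The right-hand side has the Si4-H5 bond, which the left-hand side lacks. The S5-H5 bond of the left-hand side is gone. The changed group stands on neither S5 nor Si4. It is attached to the methylene carbon, and that carbon is attached to S5, which places one carbon between the group and S5 on both sides of each reaction.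

Reaction energies are ranked with their signs, the more negative being the lower, and not ranked at 1.0 kcal/mol or less apart; one definition serves both members: right-hand side less left-hand side, taken between the reactant and the product, each at its lowest located minimum; structures are not part of the comparison: reactants and products are those of B3LYP-D3(BJ)/def2-SVP, and so are the harmonic frequencies; what is compared throughout is the reaction energy at B3LYP-D3(BJ)/def2-SVP in the gas phase; a molecule's zero-point-corrected energy takes in, beside the electronic energy, the energy that its harmonic vibrations keep at absolute zero. In electronic energy the reaction energy of the 4-fluorophenyl member is -43.7 kcal/mol and that of the cyclobutyl member -42.4 kcal/mol: the 4-fluorophenyl member is lower in reaction energy by 1.3 kcal/mol. Taken in the zero-point-corrected energy, the reaction energy is -42.9 kcal/mol in the 4-fluorophenyl member's case and -41.7 kcal/mol in the cyclobutyl member's, so that the 4-fluorophenyl member lies 1.2 kcal/mol lower. The difference, the cyclobutyl member's reaction energy less the 4-fluorophenyl member's, is itself a reaction energy: that of a formal exchange, the cyclobutyl member's reaction run forwards and the 4-fluorophenyl member's run backwards. From electronic energy to the zero-point-corrected energy, +0.8 kcal/mol is the shift of the 4-fluorophenyl member's reaction energy and +0.7 kcal/mol that of the cyclobutyl member's: the difference goes from +1.3 kcal/mol to +1.2 kcal/mol, a change of 0.1 kcal/mol. For 123 counted pairs from 117 reactions of the class, signs aside, the median is 0.8 kcal/mol for a reaction energy's shift and 0.1 kcal/mol for a difference's change, and 0.2 kcal/mol bounds the change in eight pairs out of ten; ranking is possible in electronic energy for 60 pairs: in the zero-point-corrected energy the ranking comes out the same in 54, opposite in none, too close to call in 6; the pairs counted for the class include this pair. For a pair of the class that was not counted, take the difference in the zero-point-corrected energy to be its value in electronic energy: within 0.2 kcal/mol of that value eight times out of ten; the ranking is kept in 54 of 60 ranked pairs; for a single reaction energy the median shift is 0.8 kcal/mol: at least twice a difference's 0.1 kcal/mol; whether the harmonic treatment is right in itself, these counts do not say. In this pair the difference changes by 0.1 kcal/mol, within the rule's 0.2 kcal/mol; the 4-fluorophenyl member stays the lower member, in electronic energy and in the zero-point-corrected energy.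

How often such an estimate holds was counted on some computed cases of the class; for further cases it may hold less often.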